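Two bonds have to form and two have to break in `O=[S:6]1CCCC1.Clc1ccc([C:4](=[O:9])[O:3][OH:2])cc1>>O=[S:6]1(=[O:2])CCCC1.Clc1ccc([C:4]([OH:9])=[O:3])cc1`: S6-O2 and H2-O9 form, while O2-H2 and O2-O3 break. As drawn, from left to right, this step is an oxidation of a sulfoxide to a sulfone by a peracid. The sulfoxide `O=[S:6]1CCCC1` carries S6 in a five-membered ring with four carbon atoms, and S6 already bears one oxygen atom. The peracid `[O:9]=[C:4]([O:3][OH:2])c1ccc(Cl)cc1` has the chain C4, O3, O2, H2, with O9 as the carbonyl oxygen on C4 and C4 attached to a chlorinated benzene ring. O2 ends on S6, which gives the sulfone `O=[S:6]1(=[O:2])CCCC1`. H2 ends on O9. O3-C4 rises to a double bond and C4-O9 drops to a single bond, which leaves the carboxylic acid `O=C(O)c1ccc(Cl)cc1`.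

The saddle point of this step and the minima on both sides were optimised at B3LYP-D3(BJ)/def2-SVP in the gas phase, and the other levels are single points on those geometries. How high is the barrier at the level of the geometry? What do the other levels give for this saddle point, and how large is each shift? Energies are given in electronic energy at B3LYP-D3(BJ)/def2-SVP in the gas phase, unless something else is named, and a barrier is counted from the complex of the two partners. The calculation finds a barrier in electronic energy above the complex of the two partners at B3LYP-D3(BJ)/def2-SVP in the gas phase that comes to 11.7 kcal/mol. The single point that omits the dispersion term keeps the basis set of the optimisation and yields a barrier in electronic energy above the complex of the two partners at B3LYP/def2-SVP//B3LYP-D3(BJ)/def2-SVP in the gas phase that comes to 11.8 kcal/mol. The single point with the other basis set, which also omits the dispersion term, yields a barrier in electronic energy above the complex of the two partners at B3LYP/6-31G(d)//B3LYP-D3(BJ)/def2-SVP in the gas phase that comes to 9.7 kcal/mol.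

Now the two ends of the path, taken level by level in the same order. The level of the geometry assigns the step a reaction energy of -64.6 kcal/mol in electronic energy between the minima at the two ends of the path at B3LYP-D3(BJ)/def2-SVP in the gas phase. The single point in the same basis set assigns it a reaction energy of -63.2 kcal/mol in electronic energy between the minima at the two ends of the path at B3LYP/def2-SVP//B3LYP-D3(BJ)/def2-SVP in the gas phase. The single point in the other basis set assigns it a reaction energy of -64.3 kcal/mol in electronic energy between the minima at the two ends of the path at B3LYP/6-31G(d)//B3LYP-D3(BJ)/def2-SVP in the gas phase.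

The shifts of the barrier come last, again in this order. At B3LYP-D3(BJ)/def2-SVP, in electronic energy, the D3(BJ) dispersion term moves the barrier, counted from the complex of the two partners, by 0.1 kcal/mol, which counts as about the same. Going from B3LYP-D3(BJ)/def2-SVP to B3LYP/6-31G(d)//B3LYP-D3(BJ)/def2-SVP, in electronic energy in the gas phase, lowers the barrier, counted from the complex of the two partners, by 2.0 kcal/mol. Outside that comparison, ωB97M-V/def2-TZVP, which benchmarks usually find more accurate, gives this step a reaction energy of -79.4 kcal/mol on the same geometries.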